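Five atoms form the ring in which the bonds change at the saddle point of `CS(=O)(=O)[N:3]=[N+:5]=[N-:4].CN1C(=O)[CH:7]=[CH:2]C1=O>>CN1C(=O)[C@H:7]2[N:3](S(C)(=O)=O)[N:5]=[N:4][C@H:2]2C1=O`: N3, N5, N4, C2 and C7. As drawn, from left to right, this step is a 1,3-dipolar cycloaddition of an azide to an alkene. In the azide `CS(=O)(=O)[N:3]=[N+:5]=[N-:4]`, N3 carries the methanesulfonyl group and stands at one end of the nitrogen chain, with N5 in the middle and N4 at the other end. In the alkene `CN1C(=O)[CH:7]=[CH:2]C1=O`, C7 and C2 are joined by the double bond, and each bears one hydrogen and one carbonyl group, within a five-membered ring closed by a nitrogen that carries a methyl group. Two new bonds must form, N3-C7 and N4-C2. The C7-C2 double bond drops to a single bond, and N3-N5 drops to a single bond. In the product `CN1C(=O)[C@H:7]2[N:3](S(C)(=O)=O)[N:5]=[N:4][C@H:2]2C1=O`, three nitrogens and two carbons make up a new five-membered ring, which shares C7 and C2 with the ring of the alkene.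

How high is the barrier to this ring closure, and how far does the number differ from one level of theory to another? The saddle point and the minima on both sides were optimised at B3LYP-D3(BJ)/def2-SVP, and each other level below is a single point on those geometries. The azide and the alkene are the two partners of the complex at the start of the path. What follows is electronic energy at B3LYP-D3(BJ)/def2-SVP in the gas phase, with each barrier counted from the complex of the two partners, wherever nothing else is named. For the saddle point, the calculation finds a 20.6 kcal/mol barrier in electronic energy above the complex of the two partners at B3LYP-D3(BJ)/def2-SVP in the gas phase. The step as a whole carries a -10.7 kcal/mol reaction energy in electronic energy between the minima at the two ends of the path at B3LYP-D3(BJ)/def2-SVP in the gas phase.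

Next comes the single point at B3LYP/def2-SVP, which leaves out the dispersion term. The saddle point now stands at a 23.1 kcal/mol barrier in electronic energy above the complex of the two partners at B3LYP/def2-SVP//B3LYP-D3(BJ)/def2-SVP in the gas phase. For the whole step, this single point yields a -8.6 kcal/mol reaction energy in electronic energy between the minima at the two ends of the path at B3LYP/def2-SVP//B3LYP-D3(BJ)/def2-SVP in the gas phase. At B3LYP-D3(BJ)/def2-SVP, in electronic energy, the D3(BJ) dispersion term lowers the barrier, counted from the complex of the two partners, by 2.5 kcal/mol.

One single point remains. Its result for the saddle point is a 24.3 kcal/mol barrier in electronic energy above the complex of the two partners at M06-2X/6-311+G(d,p)//B3LYP-D3(BJ)/def2-SVP in the gas phase. The whole step comes out with a -15.3 kcal/mol reaction energy in electronic energy between the minima at the two ends of the path at M06-2X/6-311+G(d,p)//B3LYP-D3(BJ)/def2-SVP in the gas phase. With B3LYP-D3(BJ)/def2-SVP as the reference, M06-2X/6-311+G(d,p)//B3LYP-D3(BJ)/def2-SVP gives a barrier, counted from the complex of the two partners, that is 3.7 kcal/mol higher, in electronic energy in the gas phase.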